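`C[Si](C)(C)O/[CH:3]=[CH:6]\[CH2:2][O:9][C:8]#[N:4]`

On the left of the drawing, the trimethylsilyloxy group sits on C3, one end of the C3-C6 alkene, and the methylene carbon C2 stands next to C6. C2 carries O9, and O9 carries the cyano group, with C8 bonded to the terminal nitrogen N4. The step as drawn is `C[Si](C)(C)O/[CH:3]=[CH:6]\[CH2:2][O:9][C:8]#[N:4]>>C[Si](C)(C)O[C@@H:3]([CH:6]=[CH2:2])[N:4]=[C:8]=[O:9]`. Reading across the arrow, the new bond N4-C3 forms at the carbon that holds the silyloxy oxygen, while O9-C2 breaks. C2-C6 rises to a double bond, C6-C3 drops to a single bond, C8-N4 drops from a triple to a double bond, and C8-O9 rises to a double bond. The atoms C3, C6, C2, O9, C8 and N4 are the reacting atoms, and at the transition state they form a ring of six atoms.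

The step drawn here, read from left to right, is a [3,3]-sigmatropic rearrangement of an allylic cyanate or thiocyanate to an isocyanate or isothiocyanate.

How high does this saddle point stand? From where is its height counted? What happens to the number when other methods are applied to the same structures, and when a surrounding medium is added?

Unless the sentence names something else, read every energy as electronic energy at ωB97M-V/def2-TZVP on geometries from B3LYP-D3(BJ)/def2-SVP in the gas phase and every barrier as measured from the reactant at its lowest located minimum. Under this convention, the step has a 12.4 kcal/mol barrier at ωB97M-V/def2-TZVP//B3LYP-D3(BJ)/def2-SVP in the gas phase, in electronic energy, above the reactant at its lowest located minimum. A second starting point lies on the path itself, and there the step has a 12.4 kcal/mol barrier at ωB97M-V/def2-TZVP//B3LYP-D3(BJ)/def2-SVP in the gas phase, in electronic energy, above the minimum at the reactant end of the path.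

Next comes the method, with the structures held fixed. One set of structures, the saddle point and the minima on both sides as optimised at B3LYP-D3(BJ)/def2-SVP, gives a barrier in electronic energy above the reactant at its lowest located minimum in the gas phase of 8.9 kcal/mol at B3LYP-D3(BJ)/def2-SVP, 14.4 kcal/mol at M06-2X/def2-TZVP, 10.2 kcal/mol at PBE0-D3(BJ)/def2-TZVP, 11.3 kcal/mol at ωB97X-D/6-311+G(d,p) and 12.4 kcal/mol at ωB97M-V/def2-TZVP. Each of three methods can also be set against the one that supplied the geometries. In electronic energy in the gas phase, the change from B3LYP-D3(BJ)/def2-SVP to PBE0-D3(BJ)/def2-TZVP//B3LYP-D3(BJ)/def2-SVP raises the barrier, counted from the reactant at its lowest located minimum, by 1.3 kcal/mol. In electronic energy in the gas phase, the change from B3LYP-D3(BJ)/def2-SVP to ωB97X-D/6-311+G(d,p)//B3LYP-D3(BJ)/def2-SVP raises the barrier, counted from the reactant at its lowest located minimum, by 2.4 kcal/mol. In electronic energy in the gas phase, the change from B3LYP-D3(BJ)/def2-SVP to M06-2X/def2-TZVP//B3LYP-D3(BJ)/def2-SVP raises the barrier, counted from the reactant at its lowest located minimum, by 5.5 kcal/mol.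

The medium is the remaining variable. For toluene, the barrier, counted from the reactant at its lowest located minimum, falls by 1.6 kcal/mol on the way from the gas phase into a conductor-like polarizable continuum model of toluene, at B3LYP-D3(BJ)/def2-SVP, in electronic energy, and the barrier, counted from the reactant at its lowest located minimum, falls by 1.8 kcal/mol on the way from the gas phase into the SMD (solvation model based on density) continuum model of toluene, at B3LYP-D3(BJ)/def2-SVP, in electronic energy. For acetonitrile, the barrier, counted from the reactant at its lowest located minimum, falls by 2.9 kcal/mol on the way from the gas phase into a conductor-like polarizable continuum model of acetonitrile, at B3LYP-D3(BJ)/def2-SVP, in electronic energy, and the barrier, counted from the reactant at its lowest located minimum, falls by 3.3 kcal/mol on the way from the gas phase into the SMD (solvation model based on density) continuum model of acetonitrile, at B3LYP-D3(BJ)/def2-SVP, in electronic energy.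

Where does the step lead? C3 ends up holding both the silyloxy oxygen and N4, and C2 ends up as a terminal methylene carbon of the new alkene. The step has a -23.2 kcal/mol reaction energy at ωB97M-V/def2-TZVP//B3LYP-D3(BJ)/def2-SVP in the gas phase, in electronic energy, between the minima at the two ends of the path. The geometry method gives a -24.3 kcal/mol reaction energy at B3LYP-D3(BJ)/def2-SVP in the gas phase, in electronic energy, between the minima at the two ends of the path.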